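`CC(=O)OC[C:9]1=[N:2][C@H:1](C)[CH2:8]1`

A: The molecule holds a four-membered ring with one nitrogen in it. C9 carries the acetoxymethyl group and is double-bonded to N2. C1 carries a methyl group and one hydrogen, and it is a stereocentre as drawn. C8 is a ring methylene that links C9 to C1. N2 has no substituent.

B: And the step itself?

A: The step as drawn is `CC(=O)OC[C:9]1=[N:2][C@H:1](C)[CH2:8]1>>CC(=O)OC[C:9](/[N:2]=[CH:1]/C)=[CH2:8]`.

A: As drawn, from left to right, this step is a four-electron ring opening of a 1-azetine.

B: Which bonds change?

A: C8-C1 breaks. C8-C9 rises to a double bond, N2-C1 rises to a double bond, and C9-N2 drops to a single bond. On the right the ring is open: N2 links C9 to C1, and C8 is a methylene end on C9.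

B: Does the ester group take part?

A: The acetoxymethyl group is drawn unchanged on both sides, and none of its bonds stands among the four.

B: So what is open? How high is the barrier, what is the reaction energy, and how far do these numbers differ from level to level?

A: The saddle point and the minima on both sides were optimised at B3LYP-D3(BJ)/def2-SVP in gas phase. Every other level here is a single point on those geometries. What follows is electronic energy at B3LYP-D3(BJ)/def2-SVP in the gas phase wherever nothing else is named, with each barrier counted from the reactant at its lowest located minimum. The calculation gives a 31.6 kcal/mol barrier in electronic energy above the reactant at its lowest located minimum at B3LYP-D3(BJ)/def2-SVP in the gas phase. For the step as a whole it finds a -6.6 kcal/mol reaction energy in electronic energy between the separate, relaxed molecules of the two sides at B3LYP-D3(BJ)/def2-SVP in the gas phase.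

B: Take the next basis set first. What does B3LYP-D3(BJ)/6-31G(d) give?

A: That single point returns a 32.3 kcal/mol barrier in electronic energy above the reactant at its lowest located minimum at B3LYP-D3(BJ)/6-31G(d)//B3LYP-D3(BJ)/def2-SVP in the gas phase. For the whole step there comes a -5.5 kcal/mol reaction energy in electronic energy between the separate, relaxed molecules of the two sides at B3LYP-D3(BJ)/6-31G(d)//B3LYP-D3(BJ)/def2-SVP in the gas phase. Going from B3LYP-D3(BJ)/def2-SVP to B3LYP-D3(BJ)/6-31G(d)//B3LYP-D3(BJ)/def2-SVP, in electronic energy in the gas phase, moves the barrier, counted from the reactant at its lowest located minimum, by 0.7 kcal/mol, which counts as about the same.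

B: And B3LYP/6-31G(d)?

A: Here the barrier is computed as a 32.4 kcal/mol barrier in electronic energy above the reactant at its lowest located minimum at B3LYP/6-31G(d)//B3LYP-D3(BJ)/def2-SVP in the gas phase. Its counterpart for the whole step is a -5.4 kcal/mol reaction energy in electronic energy between the separate, relaxed molecules of the two sides at B3LYP/6-31G(d)//B3LYP-D3(BJ)/def2-SVP in the gas phase. Going from B3LYP-D3(BJ)/def2-SVP to B3LYP/6-31G(d)//B3LYP-D3(BJ)/def2-SVP, in electronic energy in the gas phase, moves the barrier, counted from the reactant at its lowest located minimum, by 0.8 kcal/mol, which counts as about the same.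

B: Three levels remain. What of PBE0-D3(BJ)/def2-TZVP?

A: This one yields a 33.1 kcal/mol barrier in electronic energy above the reactant at its lowest located minimum at PBE0-D3(BJ)/def2-TZVP//B3LYP-D3(BJ)/def2-SVP in the gas phase. The step as a whole has a -2.2 kcal/mol reaction energy in electronic energy between the separate, relaxed molecules of the two sides at PBE0-D3(BJ)/def2-TZVP//B3LYP-D3(BJ)/def2-SVP in the gas phase. Going from B3LYP-D3(BJ)/def2-SVP to PBE0-D3(BJ)/def2-TZVP//B3LYP-D3(BJ)/def2-SVP, in electronic energy in the gas phase, raises the barrier, counted from the reactant at its lowest located minimum, by 1.5 kcal/mol.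

B: Then M06-2X/6-311+G(d,p)?

A: The single point there comes to a 34.3 kcal/mol barrier in electronic energy above the reactant at its lowest located minimum at M06-2X/6-311+G(d,p)//B3LYP-D3(BJ)/def2-SVP in the gas phase. For the whole step it returns a -3.5 kcal/mol reaction energy in electronic energy between the separate, relaxed molecules of the two sides at M06-2X/6-311+G(d,p)//B3LYP-D3(BJ)/def2-SVP in the gas phase. Going from B3LYP-D3(BJ)/def2-SVP to M06-2X/6-311+G(d,p)//B3LYP-D3(BJ)/def2-SVP, in electronic energy in the gas phase, raises the barrier, counted from the reactant at its lowest located minimum, by 2.7 kcal/mol.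

B: And the last one, ωB97X-D/def2-TZVP?

A: The last single point brings a 35.3 kcal/mol barrier in electronic energy above the reactant at its lowest located minimum at ωB97X-D/def2-TZVP//B3LYP-D3(BJ)/def2-SVP in the gas phase. Beside it stands a -2.5 kcal/mol reaction energy in electronic energy between the separate, relaxed molecules of the two sides at ωB97X-D/def2-TZVP//B3LYP-D3(BJ)/def2-SVP in the gas phase. Going from B3LYP-D3(BJ)/def2-SVP to ωB97X-D/def2-TZVP//B3LYP-D3(BJ)/def2-SVP, in electronic energy in the gas phase, raises the barrier, counted from the reactant at its lowest located minimum, by 3.7 kcal/mol.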